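`CC(C)(C)[C:7]([CH:8]=[CH2:4])=[CH2:6].N#C[C:9]#[C:5]C#N>>CC(C)(C)[C:7]1=[CH:8][CH2:4][C:9](C#N)=[C:5](C#N)[CH2:6]1` is the tert-butyl member and `C[C:7]([CH:8]=[CH2:4])=[CH2:6].N#C[C:9]#[C:5]C#N>>C[C:7]1=[CH:8][CH2:4][C:9](C#N)=[C:5](C#N)[CH2:6]1` the methyl member.

One class holds both reactions shown: taken from left to right as drawn, either one is a Diels-Alder reaction with an alkyne as the dienophile.

The single change between the two structures is the group on C7: a tert-butyl group in the tert-butyl member, a methyl group in the methyl member. The left-hand side of each reaction holds two molecules. One is a diene, with double bonds C7-C6 and C4-C8 joined through the single bond C8-C7. The other is an alkyne, with its triple bond C9-C5 and a cyano group on each of C9 and C5. The right-hand side holds one molecule, a six-membered ring running through C7, C8, C4, C9, C5 and C6. In both members, the right-hand side has two bonds that the left-hand side lacks: C4-C9 and C6-C5. C8-C7 rises to a double bond, and C4-C8 and C7-C6 each drop to a single bond. C9-C5, triple on the left-hand side, is double on the right-hand side. No connection between two atoms of the left-hand side is gone. The changed group sits directly on C7 on both sides of the reaction. C7 takes no new bond, but its bonds to C8 and C6 change. On the right-hand side, C7 is a ring atom, next to C6, which carries the new bond C6-C5.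

Lower means further towards the negative; at 1.0 kcal/mol or less apart, two reaction energies are too close to call; either member's reaction energy is a difference between the separate, relaxed molecules of the two sides: right-hand side less left-hand side; neither kind of energy has structures of its own: structures and harmonic frequencies are those of B3LYP-D3(BJ)/def2-SVP; neither the level nor the medium changes: each number is a reaction energy at B3LYP-D3(BJ)/def2-SVP in the gas phase; a molecule's zero-point-corrected energy takes in, beside the electronic energy, the energy that its harmonic vibrations keep at absolute zero.

The reaction energies in electronic energy are -71.3 kcal/mol (the tert-butyl member) and -68.5 kcal/mol (the methyl member); the difference comes to 2.8 kcal/mol, and the lower value belongs to the tert-butyl member.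

In the zero-point-corrected energy, -66.8 kcal/mol is computed as the reaction energy of the tert-butyl member, -64.3 kcal/mol as that of the methyl member; the two differ by 2.5 kcal/mol, with the tert-butyl member the lower.

The difference, the methyl member's reaction energy less the tert-butyl member's, is what a formal exchange would cost or give: the methyl member's reaction forwards together with the tert-butyl member's backwards.

On going from electronic energy to the zero-point-corrected energy the reaction energy of the tert-butyl member shifts by +4.5 kcal/mol, the one of the methyl member by +4.2 kcal/mol; the difference was +2.8 kcal/mol and becomes +2.5 kcal/mol: a change of 0.3 kcal/mol.

For this class the count runs over 112 pairs, which draw on 157 reactions: a pair's difference changes by a median of 0.2 kcal/mol, against 4.7 kcal/mol for a reaction energy alone, both as sizes; in eight pairs out of ten the change is 0.4 kcal/mol or less; a lower member is named in electronic energy in 92 pairs; in the zero-point-corrected energy that member stays lower in 90, gives way in none, and the call is too close in 2; this pair is one of the pairs counted for the class.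

For one more pair from the class, carry the difference in electronic energy over unchanged; eight times out of ten the difference in the zero-point-corrected energy lies within 0.4 kcal/mol of that; in 90 of the 92 ranked pairs the lower member stays the same; single reaction energies are shifted at least twice as much, 4.7 kcal/mol against 0.2 kcal/mol in the median; the 0.4 kcal/mol reflects how the differences scatter, not how accurate the harmonic treatment is.

In this pair the difference changes by 0.3 kcal/mol, within the rule's 0.4 kcal/mol; the tert-butyl member stays the lower member, in electronic energy and in the zero-point-corrected energy.

How often such an estimate holds was counted on some computed cases of the class; for further cases it may hold less often.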